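`Fc1ccc([C@@H:8]2[CH2:3][CH:1]=[N:6]2)cc1>>Fc1ccc(/[CH:8]=[N:6]/[CH:1]=[CH2:3])cc1`

`CCO[C@H:8]1[CH2:3][CH:1]=[N:6]1>>CCO/[CH:8]=[N:6]/[CH:1]=[CH2:3]`

One class holds both reactions shown: taken from left to right as drawn, either one is a four-electron ring opening of a 1-azetine.

One group is exchanged between the two structures: the 4-fluorophenyl member has a 4-fluorophenyl group where the ethoxy member has an ethoxy group. On the left-hand side of each reaction stands a four-membered ring of three carbons and one nitrogen. In that ring, C1 is doubly bonded to N6, and C3 is a methylene carbon joined to C1 and C8. On the right-hand side of each reaction stands an open chain, with C3 as its methylene end, then C1, N6 and C8 in that order. In both members, C3-C8 breaks and the ring is gone. C1-N6 drops to a single bond. C3-C1 rises to a double bond, and N6-C8 rises to a double bond. The exchanged group stands on C8 on both sides, directly on an atom whose bonds change: in the ring, C8 is the carbon joined to C3 and N6; in the chain, it is the end carbon doubly bonded to N6. The oxygen of the ethoxy group is attached to C8, and its ethyl part lies beyond that oxygen. The 4-fluorophenyl group is attached to C8 through a ring carbon, and its fluorine stands on the ring carbon opposite.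

The four numbers rest on the structures optimised at B3LYP-D3(BJ)/def2-SVP, on which the harmonic frequencies are computed at the same level; neither the level nor the medium changes: each number is a reaction energy at B3LYP-D3(BJ)/def2-SVP in the gas phase; a reaction energy is, for both members, the difference between the reactant and the product, each at its lowest located minimum, left-hand side subtracted from right-hand side; which member has the lower, that is the more negative, reaction energy is said only for differences above 1.0 kcal/mol; each free energy is that of ideal gases at 1 atm and 298.15 K.

The 4-fluorophenyl member has a reaction energy of -16.2 kcal/mol in electronic energy, the ethoxy member one of -20.9 kcal/mol; the difference comes to 4.7 kcal/mol, and the lower value belongs to the ethoxy member.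

In free energy the reaction energy of the 4-fluorophenyl member is -17.0 kcal/mol and that of the ethoxy member -21.9 kcal/mol; the ethoxy member's reaction energy is the lower of the two, by 4.9 kcal/mol.

The ethoxy member's reaction energy less the 4-fluorophenyl member's equals the energy of an exchange on paper, in which the ethoxy member's reaction runs forwards and the 4-fluorophenyl member's backwards.

Between electronic energy and free energy the shifts in reaction energy are -0.8 kcal/mol for the 4-fluorophenyl member, -1.0 kcal/mol for the ethoxy member; with its sign, the difference is -4.7 kcal/mol before and -4.9 kcal/mol after the change, 0.2 kcal/mol apart.

Within the class (313 counted pairs from 264 reactions), the median sizes are 1.5 kcal/mol for the shift of a reaction energy and 0.4 kcal/mol for the change of a difference; in eight pairs out of ten the change stays at 1.0 kcal/mol or less; ranking is possible in electronic energy for 232 pairs: in free energy the ranking comes out the same in 198, opposite in none, too close to call in 34; this pair is part of that count.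

For one more pair from the class, no correction is applied: the difference in electronic energy is taken over in free energy, and eight times out of ten that misses by 1.0 kcal/mol or less; the lower member stays the lower in 198 of 232 pairs that can be ranked; the 0.4 kcal/mol of a difference compares with 1.5 kcal/mol for a reaction energy on its own: at least double; the 1.0 kcal/mol reflects how the differences scatter, not how accurate the harmonic treatment is.

This pair's own difference changes by 0.2 kcal/mol between the two settings, within the rule's 1.0 kcal/mol; in electronic energy as in free energy, the lower reaction energy belongs to the ethoxy member.

How often such an estimate holds was counted on some computed cases of the class; for further cases it may hold less often.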